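`CC[N:2]=[N+:3]=[N-:8].c1cc([C:5]#[CH:1])ccn1`

What does swapping the ethyl group on N2 for a methylsulfonyl group do to the barrier when an azide closes onto this pyridyl alkyne?

Let us begin with the drawing. The ethyl member, with its reacting atoms labelled, is `CC[N:2]=[N+:3]=[N-:8].c1cc([C:5]#[CH:1])ccn1>>CC[n:2]1[n:3][n:8][c:5](-c2ccncc2)[cH:1]1`. The chain of the azide runs N2, N3, N8. In the alkyne, C1 is the end carbon with its hydrogen, and C5 carries the pyridine ring. Two bonds form, N2-C1 and N8-C5, and these close a ring of five atoms. The methylsulfonyl member keeps the same alkyne and has the azide `CS(=O)(=O)[N:2]=[N+:3]=[N-:8]`. The one change is the group on N2, and that group sits directly on an atom that receives a new bond.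

Before any calculation, here is what a forecaster expected from these structures. The forecaster reasoned that an ethyl group would do little at N2. It reasoned that a methylsulfonyl group would drain density from the azide and would make it easier to bend toward its transition state geometry. The forecaster expected the pyridyl alkyne to mute the orbital gain from that drain, but it expected the advantage in bending to remain. The forecaster concluded that the methylsulfonyl member should have the lower barrier, and it guessed a size for the gap between the two members.

Unless something else is named, an energy here is an electronic energy at ωB97M-V/def2-TZVP on geometries from B3LYP-D3(BJ)/def2-SVP in the gas phase and a barrier is counted from the separated molecules. On the direction of the effect, the blind forecast that the methylsulfonyl member would have the lower barrier does not hold: the barrier in electronic energy above the separated molecules at ωB97M-V/def2-TZVP//B3LYP-D3(BJ)/def2-SVP in the gas phase for the ethyl member, 19.2 kcal/mol, is lower than that for the methylsulfonyl member, 20.4 kcal/mol. The blind forecast of 2.5 kcal/mol for the gap by which the methylsulfonyl member would lie below the other, both barriers taken in electronic energy above the separated molecules at ωB97M-V/def2-TZVP//B3LYP-D3(BJ)/def2-SVP in the gas phase, came out 3.7 kcal/mol too large. Side by side, the barrier in electronic energy above the separated molecules at ωB97M-V/def2-TZVP//B3LYP-D3(BJ)/def2-SVP in the gas phase of the ethyl member lies 1.2 kcal/mol below that of the methylsulfonyl member. Beside that stands a second pair of barriers: the barrier in electronic energy above the separated molecules at B3LYP-D3(BJ)/def2-SVP in the gas phase for the methylsulfonyl member, 14.6 kcal/mol, and that for the ethyl member, 13.9 kcal/mol, are about the same.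

Now we can look inside each transition state, and for that we need a common yardstick: the bond orders are of Wiberg's kind, in the IAO basis and the charges are IAO charges, at B3LYP-D3(BJ)/def2-SVP. As for the place of the saddle point on the path, the transition state is early in both members. The group sits at one end of N2-C1, and the question for that bond and for N8-C5 is how far each has come. The two members are about the same in the share of its change in bond order that N2-C1 has made, the share of its change in bond order that N8-C5 has made and the charge on C5, all at the transition state. At the transition state of the methylsulfonyl member, N2-C1 and N8-C5 are about equally far along.

The path ends at the closed ring, `CCn1cc(-c2ccncc2)nn1` for the ethyl member and `CS(=O)(=O)n1cc(-c2ccncc2)nn1` for the methylsulfonyl member. The reaction energy in electronic energy between the separate, relaxed molecules of the two sides at ωB97M-V/def2-TZVP//B3LYP-D3(BJ)/def2-SVP in the gas phase for the methylsulfonyl member, -67.1 kcal/mol, is higher than that for the ethyl member, -77.0 kcal/mol.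

Return now to the transition states and to the atoms of the azide. The changed group stands on N2, and that is the atom to ask about next. The charge on N2 at the transition state of the methylsulfonyl member, -0.45 e, is more negative than that at the transition state of the ethyl member, -0.19 e. At the other end of the azide stands N8, the atom that meets C5. The charge on N8 at the transition state of the ethyl member, -0.16 e, is more negative than that at the transition state of the methylsulfonyl member, -0.10 e.

Does the charge on N8 at the transition state go along with the barrier in this pair?

In this pair the lower barrier in electronic energy above the separated molecules at ωB97M-V/def2-TZVP//B3LYP-D3(BJ)/def2-SVP in the gas phase goes with the more negative charge on N8 at the transition state.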